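`CO[C@@H](C)C[CH2:3][OH:8]`

The reacting atoms of this alcohol are the end carbon C3, the hydroxyl oxygen O8 on it, and the hydrogens H3 and H8, one on each of those two atoms; the step as drawn is `CO[C@@H](C)C[CH2:3][OH:8]>>CO[C@@H](C)C[CH:3]=[O:8].[H][H]`. A class here gathers steps in which the same bonds change; in this step a hydrogen-hydrogen bond forms, a carbon-hydrogen bond breaks, a hydrogen-oxygen bond breaks and a carbon-oxygen single bond becomes a double bond; its fellow members are steps that start from one molecule, from two public data sets, recomputed here. Membership goes by the changing bonds and by which of them share an atom, not by what else the molecule bears; the largest member has 9 non-hydrogen atoms.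

Which groups stand at the reacting atoms? C3 lies at one end of a chain of four carbons. It bears H3, a second hydrogen, O8 and an unlabelled methylene group. O8 bears C3 and H8, and nothing else. Two bonds from C3 stands a stereocentre carrying a methoxy group, a methyl group and one hydrogen.

Which bonds change? One molecule reacts alone, and both hydrogens that it gives up come from the reacting atoms. C3-H3 breaks, O8-H8 breaks, and the new bond H3-H8 forms between those two hydrogens. At the saddle point C3, O8, H8 and H3 form a ring of four atoms.

What comes out? The two hydrogens depart as molecular hydrogen, `[H][H]`. The organic product is the aldehyde `CO[C@@H](C)C[CH:3]=[O:8]`. C3-O8 rises to a double bond, C3 now bears one hydrogen, and O8 is a carbonyl oxygen bound to C3 alone.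

Barriers from the minimum at the reactant end of the path, in electronic energy, in the gas phase, on geometries optimised at B3LYP-D3(BJ)/def2-SVP. The barrier of this step: 95.9 kcal/mol at B3LYP/def2-SVP; 95.4 kcal/mol at B3LYP-D3(BJ)/def2-SVP; the move, -0.5 kcal/mol. Among the 106 steps of its class computed alike the median move is -0.5 kcal/mol; between -1.0 kcal/mol and -0.3 kcal/mol lie eight of ten: this step lies inside that span. In the median the class hardly moves, by -0.5 kcal/mol: what matters is the allowance; the barrier at B3LYP-D3(BJ)/def2-SVP of a next step computed alike is estimated by its barrier at B3LYP/def2-SVP with the class's median added, give or take 0.5 kcal/mol: eight of ten or more of the counted steps lay inside. This step's own barriers, 95.9 kcal/mol at B3LYP/def2-SVP and 95.4 kcal/mol at B3LYP-D3(BJ)/def2-SVP, differ by 0.5 kcal/mol; adding the median gives 95.4 kcal/mol and leaves 0.0 kcal/mol: within the allowance. The 106 steps counted include this step.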